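Of the two ways in which `C#[N+][NH-]` and `C#CCc1c(F)c(F)c(F)c(F)c1F` can close a ring, which has the lower barrier, and by how much?

Start with the structures as drawn. In `[CH:3]#[N+:2][NH-:9]` the three atoms form a chain: C3 carries a hydrogen and is triply bonded to N2, N2 carries the formal positive charge, and N9 carries a hydrogen and the formal negative charge. In `Fc1c(F)c(F)c(C[C:6]#[CH:7])c(F)c1F` the triple bond joins C6 and C7. C7 carries a hydrogen, and C6 carries a methylene group that links it to a pentafluorophenyl ring. Each end of the chain must bond to one end of the triple bond, so there are two ways to pair them.

One pairing is drawn as `[CH:3]#[N+:2][NH-:9].Fc1c(F)c(F)c(C[C:6]#[CH:7])c(F)c1F>>Fc1c(F)c(F)c(C[c:6]2[nH:9][n:2][cH:3][cH:7]2)c(F)c1F`: C3-C7 forms and N9-C6 forms, giving `Fc1c(F)c(F)c(Cc2ccn[nH]2)c(F)c1F`. This is the path named substituted carbon at nitrogen. The other pairing is `[CH:3]#[N+:2][NH-:9].Fc1c(F)c(F)c(C[C:6]#[CH:7])c(F)c1F>>Fc1c(F)c(F)c(C[c:6]2[cH:3][n:2][nH:9][cH:7]2)c(F)c1F`: C3-C6 forms and N9-C7 forms, giving `Fc1c(F)c(F)c(C[c:6]2[cH:3][n:2][nH:9][cH:7]2)c(F)c1F`. This is the path named substituted carbon at carbon. Each product holds a ring of five atoms with N2 and N9 adjacent. The products differ in where the methylene group stands: on the ring carbon next to N9 in one, and on the ring carbon between C3 and C7 in the other.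

The forecaster reasoned that C3 would be the electron-poor and most reactive end of the chain. It thought that N9 would be the softer, nucleophilic end. The forecaster argued that the alkyl substituent at C6 would push electron density toward C7. It assumed that the methylene would insulate the pentafluorophenyl ring and leave C7 the more electron-rich end. The forecaster expected that C3 would pair best with C7 and N9 with C6. It judged that a bond from C3 to C6 would be a mismatch since C6 would be the less electron-rich end. It reasoned that N9 would be less sensitive to the substituent at its partner. The forecaster expected that the substituted carbon at nitrogen path would have the lower barrier. It also guessed the size of the gap between the two barriers.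

Energies are given in electronic energy at ωB97M-V/def2-TZVP//B3LYP-D3(BJ)/def2-SVP in the gas phase and a barrier is counted from the separated molecules, unless something else is named. For the ordering of the two barriers, the blind forecast that the substituted carbon at nitrogen path would have the lower barrier holds: the barrier in electronic energy above the separated molecules at ωB97M-V/def2-TZVP//B3LYP-D3(BJ)/def2-SVP in the gas phase on the substituted carbon at carbon path, 9.2 kcal/mol, is higher than that on the substituted carbon at nitrogen path, 7.2 kcal/mol. The blind forecast of 2.0 kcal/mol for the gap by which the substituted carbon at nitrogen path would lie below the other, both barriers taken in electronic energy above the separated molecules at ωB97M-V/def2-TZVP//B3LYP-D3(BJ)/def2-SVP in the gas phase, came out exactly right, which counts as a hit.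

In the calculation, the barrier in electronic energy above the separated molecules at ωB97M-V/def2-TZVP//B3LYP-D3(BJ)/def2-SVP in the gas phase of the substituted carbon at carbon path lies 2.0 kcal/mol above that of the substituted carbon at nitrogen path. On these barriers, the substituted carbon at nitrogen path is favoured over the substituted carbon at carbon path, of the paths computed.

What remains is to compare the two transition states, one question at a time. On both paths the reacting atoms form a ring of five atoms at the transition state. Charges are IAO charges and bond orders are Wiberg bond orders in the IAO basis, at B3LYP-D3(BJ)/def2-SVP. How far along the path does each transition state stand? The transition state is early in both paths. How evenly do the two forming bonds share the change? At the transition state of the substituted carbon at nitrogen path, C3-C7 and N9-C6 are about equally far along, and at the transition state of the substituted carbon at carbon path, C3-C6 and N9-C7 are about equally far along. The number that grades this evenness is the synchronicity: the synchronicity at the transition state of the substituted carbon at carbon path, 0.98, is larger than that at the transition state of the substituted carbon at nitrogen path, 0.89. The two paths are about the same in the mean share of their change in bond order that the two forming bonds have made and the charge on C3, all at the transition state.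

The charges on the reacting atoms come next. At N9, the charge on N9 at the transition state of the substituted carbon at carbon path, -0.34 e, is more positive than that at the transition state of the substituted carbon at nitrogen path, -0.38 e. On the two alkyne carbons the calculation places -0.23 e on C7 at the transition state of the substituted carbon at nitrogen path and -0.02 e on C6. The same two carbons carry -0.21 e on C7 at the transition state of the substituted carbon at carbon path and -0.06 e on C6.

On the product side, the reaction energy in electronic energy between the separate, relaxed molecules of the two sides at ωB97M-V/def2-TZVP//B3LYP-D3(BJ)/def2-SVP in the gas phase on the substituted carbon at nitrogen path, -113.2 kcal/mol, is lower than that on the substituted carbon at carbon path, -112.0 kcal/mol. A second pair of barriers stands beside the first: the barrier in electronic energy above the separated molecules at B3LYP-D3(BJ)/def2-SVP in the gas phase on the substituted carbon at carbon path, 6.3 kcal/mol, is higher than that on the substituted carbon at nitrogen path, 3.6 kcal/mol.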